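In `[CH2:4]=[S+:7][O-:8].O=C/[CH:2]=[CH:5]/C(F)(F)F>>O=C[C@H:2]1[O:8][S:7][CH2:4][C@@H:5]1C(F)(F)F`, each alkene carbon carries one substituent and one hydrogen: C2 bears the formyl group and C5 the trifluoromethyl group. On the other partner, C4 is a methylene end joined to S7 by a double bond, S7 carries the formal positive charge, and O8, the terminal atom on S7, carries the formal negative charge. As drawn, from left to right, this step is a 1,3-dipolar cycloaddition of a sulfine (a thiocarbonyl oxide) to an alkene. The labels name the two bonds that form, C4-C5 and O8-C2. The ring that closes holds five atoms, in the sequence C2, O8, S7, C4, C5, so the formyl group and the trifluoromethyl group stand on neighbouring ring carbons, and the ring sulfur and ring oxygen are bonded to each other. As drawn, C4-S7 drops to a single bond and C5-C2 drops to a single bond. S7-O8 is drawn single on both sides. The transition state treated in the calculation is exo and s-cis, with the formyl group as the reference group on the alkene and its carbonyl oxygen on the same side of its bond to C2 as the double bond C5-C2.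

Energies are given in electronic energy at B3LYP-D3(BJ)/def2-SVP in the gas phase, unless something else is named, and a barrier is counted from the complex of the two partners. Further, by bond order is meant the Wiberg bond order in the IAO basis, by charge the IAO charge. The atoms to watch are C4 and C5, and O8 and C2. At 2% of the stretch of the path in which the bonds change the electronic energy at B3LYP-D3(BJ)/def2-SVP in the gas phase is 4.5 kcal/mol above the complex of the two partners, with C4-C5 at 2.64 Å (bond order 0.08), O8-C2 at 2.59 Å (0.06). Where does the transition state lie? The transition state comes at 39% of the stretch of the path in which the bonds change. Judged by how far the bond changes have come, the transition state is early. How high is that saddle point? The climb to it comes out as a 12.1 kcal/mol barrier in electronic energy above the complex of the two partners at B3LYP-D3(BJ)/def2-SVP in the gas phase. The same saddle point carries a 20.7 kcal/mol barrier in electronic energy above the complex of the two partners at ωB97M-V/def2-TZVP//B3LYP-D3(BJ)/def2-SVP in the gas phase.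

Which of the two new bonds has come further at the transition state? At the transition state, O8-C2 is less advanced than C4-C5. Do C4-C5 and O8-C2 change together or one after the other? Along the path C4-C5 changes before O8-C2. C4-C5 reaches half of its change at 41% of the stretch of the path in which the bonds change, and O8-C2 reaches half of its change at 64% of that stretch. The path has a single stage. Look again at C4-C5 and O8-C2. At 77% of the stretch of the path in which the bonds change the electronic energy at B3LYP-D3(BJ)/def2-SVP in the gas phase is 4.0 kcal/mol below the complex of the two partners, with C4-C5 at 1.60 Å (bond order 0.92), O8-C2 at 1.97 Å (0.65). The point at 77% of that stretch is not the path's end: its energy stands 32.6 kcal/mol above the minimum at the product end of the path. The step has a reaction energy of -36.6 kcal/mol in electronic energy between the minima at the two ends of the path at B3LYP-D3(BJ)/def2-SVP in the gas phase. Oxidised sulfur needs a larger basis than def2-SVP. This step's reaction energy is better taken from ωB97M-V/def2-TZVP, which on the same geometries gives -32.0 kcal/mol.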